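`C[C:1](C[CH:7]([NH2:2])[CH:9](C)C)=[O:4]`

What happens to the atoms in this step, and what margin should I keep when I estimate a further step like it?

Start with the ring of atoms in which the bonds change: at the saddle point the reacting atoms C1, O4, H2, N2, C7 and C9 form a ring of six, and the reaction as drawn is `C[C:1](C[CH:7]([NH2:2])[CH:9](C)C)=[O:4]>>[H]/[N:2]=[CH:7]/C[C:1](C)([OH:4])[CH:9](C)C`. In this step a carbon-carbon bond forms, a hydrogen-oxygen bond forms, a carbon-carbon bond breaks, a hydrogen-nitrogen bond breaks, a carbon-nitrogen single bond becomes a double bond and a carbon-oxygen double bond becomes a single bond; the steps of its class, steps that start from one molecule, taken from a public data set and computed anew, all share this pattern of bonds between the same elements. Membership goes by the changing bonds and by which of them share an atom, not by what else the molecule bears; the largest member has 10 non-hydrogen atoms.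

The reactant, `C[C:1](=[O:4])C[CH:7]([NH2:2])[CH:9](C)C`, is an open-chain ketone that also carries an amino group. C1 is its carbonyl carbon, double-bonded to O4 and bearing a methyl group, and a methylene links C1 to C7. C7 bears one hydrogen, the amino nitrogen N2 and an isopropyl group, attached through C9, which carries two methyl groups and a hydrogen. H2 is one of the two hydrogens on N2.

In the step, C7-C9 breaks and C9-C1 forms. N2-H2 breaks and O4-H2 forms. C1-O4 drops to a single bond, and C7-N2 rises to a double bond. The product, `[H]/[N:2]=[CH:7]/C[C:1](C)([OH:4])[CH:9](C)C`, is a tertiary alcohol with an imine at the end of its chain: C1 now bears the hydroxyl group and the isopropyl group, and C7 is the imine carbon.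

One level throughout, B3LYP-D3(BJ)/def2-SVP, gas phase, geometries and harmonic frequencies included; in this class one molecule passes through the saddle point; each barrier is taken from the minimum at the reactant end of the path. Vibrations keep half a quantum each even at absolute zero: the zero-point energy; its change on the way to the saddle point goes into the barrier. -2.4 kcal/mol: that is the correction of this step, whose barrier is 66.3 kcal/mol in electronic energy and 63.9 kcal/mol with zero-point energy. The class is counted over 53 steps: their median correction is -3.3 kcal/mol, and four in five of them fall between -4.6 kcal/mol and -1.9 kcal/mol; the step told here lies inside that range. To estimate a further step of this class, take 3.3 kcal/mol off its electronic barrier and expect to be within 1.4 kcal/mol, as for at least four in five counted steps. The rule's answer for this step is 63.0 kcal/mol, the calculated barrier 63.9 kcal/mol; they part by 0.9 kcal/mol: inside the margin. This step's electronic barrier is better taken from ωB97M-V/def2-TZVP, which on the same geometries gives 74.5 kcal/mol.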